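Notes on this pair, for later. The ethyl member: `C=C[C:9]#[N+:6][O-:1].CC/[CH:7]=[CH:5]/[N+](=O)[O-]>>C=C[C:9]1=[N:6][O:1][C@@H:7](CC)[C@@H:5]1[N+](=O)[O-]`. The methoxy member: `C=C[C:9]#[N+:6][O-:1].CO/[CH:7]=[CH:5]/[N+](=O)[O-]>>C=C[C:9]1=[N:6][O:1][C@@H:7](OC)[C@@H:5]1[N+](=O)[O-]`.

The two reactions shown share their class: either one, taken from left to right as drawn, is a 1,3-dipolar cycloaddition of a nitrile oxide to an alkene.

Common to both members is the nitrile oxide on the left-hand side: C9 triple-bonded to N6, N6 bonded to O1, a vinyl group on C9, a formal plus on N6 and a formal minus on O1. Its partner on the left is an alkene, C5 double-bonded to C7, with a nitro group on C5. The right-hand side of each reaction is one molecule, built around a five-membered ring of C9, N6, O1, C7 and C5. Two bonds are new there, C9-C5 and O1-C7, and they close the ring. What is gone: one bond of the triple bond C9-N6, which is double on the right, and one of C5-C7, which drops to a single bond. The formal charges on N6 and O1 are gone too. The one changed group is on C7: an ethyl group, joined through carbon, in the ethyl member; a methoxy group, joined through oxygen, in the methoxy member. On the left C7 is an alkene carbon; on the right it is a ring carbon bonded to O1. On both sides, then, the group stands directly on an atom whose bonds change.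

Two reaction energies within 1.0 kcal/mol of each other are too close to call; otherwise the more negative one is named as the lower; only the level changes; the reaction energies stay electronic and in the gas phase; reactants and products keep the structures optimised at B3LYP-D3(BJ)/def2-SVP, at whichever level their energy is computed; both reaction energies are defined alike: the difference between the separate, relaxed molecules of the two sides, with the left-hand side subtracted.

The reaction energies at B3LYP-D3(BJ)/def2-SVP are -43.5 kcal/mol (the ethyl member) and -41.9 kcal/mol (the methoxy member); the ethyl member's reaction energy is the lower of the two, by 1.6 kcal/mol.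

For the reaction energy at ωB97M-V/def2-TZVP the calculation returns -49.3 kcal/mol for the ethyl member and -49.2 kcal/mol for the methoxy member: too close to call, the difference being 0.1 kcal/mol.

Run the methoxy member's reaction forwards and the ethyl member's backwards, on paper: the energy of that exchange is the methoxy member's reaction energy less the ethyl member's.

The shifts from B3LYP-D3(BJ)/def2-SVP to ωB97M-V/def2-TZVP are -5.8 kcal/mol (the ethyl member) and -7.3 kcal/mol (the methoxy member); the difference was +1.6 kcal/mol and becomes +0.1 kcal/mol: a change of 1.5 kcal/mol.

Within the class (935 counted pairs from 1,017 reactions), a pair's difference changes by a median of 0.5 kcal/mol, against 7.1 kcal/mol for a reaction energy alone, both as sizes; in eight pairs out of ten the change is 1.1 kcal/mol or less; ranking is possible at B3LYP-D3(BJ)/def2-SVP for 676 pairs: at ωB97M-V/def2-TZVP the ranking comes out the same in 588, opposite in none, too close to call in 88; the pairs counted for the class include this pair.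

If a pair is a new one of this class, no correction is applied: the difference at B3LYP-D3(BJ)/def2-SVP is taken over at ωB97M-V/def2-TZVP, and eight times out of ten that misses by 1.1 kcal/mol or less; in 588 of the 676 ranked pairs the lower member stays the same; for a single reaction energy the median shift is 7.1 kcal/mol: at least twice a difference's 0.5 kcal/mol; what is measured is the change of level, not the error of either level.

This pair: a change of 1.5 kcal/mol in the difference, outside the 1.1 kcal/mol that covers eight pairs in ten; at B3LYP-D3(BJ)/def2-SVP the lower reaction energy belongs to the ethyl member; at ωB97M-V/def2-TZVP the call is too close.

How often such an estimate holds was counted on some computed cases of the class; for further cases it may hold less often.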